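Which bonds have to be made and broken in `CC[c:2]1[n:1][n:4][n:9](-c2ccccc2)[n:8]1>>CC[C:2]#[N+:8][N-:9]c1ccccc1.[N:1]#[N:4]`, and what barrier does the step carry?

The step drawn here, read from left to right, is a loss of dinitrogen from a 2-substituted tetrazole to a nitrile imine.

The bonds to be broken are C2-N1 and N9-N4, and no bond is made between atoms that are unbonded in the reactant. The reactant `CC[c:2]1[n:1][n:4][n:9](-c2ccccc2)[n:8]1` is a five-membered ring of one carbon and four nitrogens, running C2, N1, N4, N9, N8 and back to C2. C2 carries an ethyl group, N9 carries a phenyl group, and N1, N4 and N8 carry no substituent. With C2-N1 and N9-N4 broken, the ring is open, and N1 and N4 leave as the pair `N#N`, joined by a triple bond as drawn. The other product `CC[C:2]#[N+:8][N-:9]c1ccccc1` is an open chain in which a triple bond joins C2 to N8, N8 carries a formal positive charge, and its neighbour N9 carries a formal negative charge.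

Barriers are told in electronic energy, at B3LYP-D3(BJ)/def2-SVP; a barrier is counted from the reactant at its lowest located minimum; the geometries are those optimised in the gas phase, and a solvent model enters by single-point energies on them. From a conductor-like polarizable continuum model of acetonitrile to the SMD (solvation model based on density) continuum model of acetonitrile this step's barrier goes from 39.8 kcal/mol to 40.4 kcal/mol, a shift of +0.6 kcal/mol with the change of model. Among the steps counted for the class, 274 in all, eight of ten shifts lie from +0.7 kcal/mol to +1.3 kcal/mol, around a median of +1.1 kcal/mol; this step, itself counted, lies below that span. Where a further step of this class comes in, the class's rule gives that step's barrier in the SMD model of acetonitrile as the one in the conductor-like model of acetonitrile plus 1.1 kcal/mol, the margin being 0.4 kcal/mol, the span's greatest distance from the median; what the margin covers is the shift's spread among the counted steps, not a model's error. This step's barrier by the rule is 39.8 kcal/mol plus 1.1 kcal/mol, which is 40.9 kcal/mol, beside 40.4 kcal/mol computed in the SMD model of acetonitrile, a distance of 0.5 kcal/mol, outside the margin; with nothing added the gap would be 0.6 kcal/mol.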